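The first thought on seeing `CC(C)(C)[C@H]1[C@H]([N+](=O)[O-])[C@H:6]2[N:2]=[N:7][C@@H:4]1[CH:5]=[N:1]2>>CC(C)(C)[C@H]1[C@H]([N+](=O)[O-])[CH:6]=[N:1][CH:5]=[CH:4]1.[N:7]#[N:2]` goes to the azo bridge. N2 and N7 are joined by a double bond and link C6 to C4 across a six-membered ring. A second bridge runs from C4 through C5 and N1 to C6, with a double bond between C5 and N1. The two remaining ring carbons make up the third bridge: a tert-butyl group sits on the carbon joined to C4, and a nitro group sits on the carbon joined to C6.

As drawn, from left to right, this step is a retro-Diels-Alder loss of dinitrogen from the bicyclic adduct of an azine and an alkene.

What should the transition state look like? The forecaster pictured one concerted event in which both carbon-nitrogen bonds break together. The forecaster argued that forming the nitrogen-nitrogen triple bond and gaining conjugation in the ring should make the step strongly exothermic. The ring would have to flatten considerably on the way, so the forecaster concluded that the transition state would be central.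

How should the two breaking bonds compare? The forecaster judged the tert-butyl and nitro groups too remote from those bonds to shift the timing much. The two bonds should lengthen nearly in step, with a small gap between them.

What barrier should this take? The forecaster reasoned that the nascent conjugation should bring the barrier under that of saturated bicyclic azo compounds.

Now the optimised geometry, beginning on the side of C4. The calculation has a C4-N7 distance of 1.51 Å at the reactant end of the path and then a C4-N7 distance of 1.85 Å at the transition state. The forecast of 2.15 Å for C4-N7 came out 0.30 Å too long.

The other side of the azo bridge is next. Here the computed path has an N2-C6 distance of 1.51 Å at the reactant end of the path and then an N2-C6 distance of 1.83 Å at the transition state. The forecast of 2.22 Å for N2-C6 came out 0.39 Å too long.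

How far have these two bonds come? Bond orders are Wiberg bond orders in the IAO basis and charges are IAO charges, at B3LYP-D3(BJ)/def2-SVP. The computed structure shows a bond order of 0.56 for C4-N7 at the transition state and a bond order of 0.56 for N2-C6. On average the two breaking bonds stand at 40% of their change in bond order. The blind forecast that the transition state would be central does not hold: the saddle point is early. Along the path C4-N7 and N2-C6 change together, and along the path the bonds change in one stage.

The drawn structures also ask for changes beyond the two breaks. N7-N2 rises to a triple bond, C4-C5 and C6-N1 each rise to a double bond, and N1-C5 drops to a single bond. The departing nitrogen pair shows a bond order of 2.35 for N7-N2 at the transition state. The ring carries a bond order of 1.24 for C4-C5, a bond order of 1.29 for C6-N1 and a bond order of 1.58 for N1-C5.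

What remains is the energy of the step. Unless something else is named, an energy here is an enthalpy at ωB97M-V/def2-TZVP on geometries from B3LYP-D3(BJ)/def2-SVP in the gas phase, and a barrier is counted from the minimum at the reactant end of the path. For the step as a whole the calculation gives a reaction energy in enthalpy between the minima at the two ends of the path at ωB97M-V/def2-TZVP//B3LYP-D3(BJ)/def2-SVP in the gas phase that comes to -36.8 kcal/mol. The climb to the saddle point comes out as a 10.2 kcal/mol barrier in enthalpy above the minimum at the reactant end of the path at ωB97M-V/def2-TZVP//B3LYP-D3(BJ)/def2-SVP in the gas phase. The blind forecast of 28.0 kcal/mol for the barrier in enthalpy above the minimum at the reactant end of the path at ωB97M-V/def2-TZVP//B3LYP-D3(BJ)/def2-SVP in the gas phase came out 17.8 kcal/mol too high.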